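`C[C:2]1=[CH:3][CH2:7][S:1](=O)(=O)[CH2:6][CH:9]=[C:10]1c1ccc(F)cc1>>C/[C:2]([CH:3]=[CH2:7])=[C:10](\c1ccc(F)cc1)[CH:9]=[CH2:6].O=[S:1]=O`

`CC(C)[C:10]1=[CH:9][CH2:6][S:1](=O)(=O)[CH2:7][CH:3]=[C:2]1C>>CC(C)/[C:10](=[C:2](\C)[CH:3]=[CH2:7])[CH:9]=[CH2:6].O=[S:1]=O`

One class holds both reactions shown: taken from left to right as drawn, either one is a cheletropic loss of sulfur dioxide from a 2,7-dihydrothiepine 1,1-dioxide to a hexa-1,3,5-triene whose middle double bond is cis along the chain.

The 4-fluorophenyl member and the isopropyl member share one skeleton: the left-hand side of each is a single molecule built on a seven-membered ring of six carbon atoms and one sulfur atom, with two oxygen atoms on the sulfur and a methyl group on a ring carbon. In this ring, S1 is bonded to the methylene carbons C6 and C7. C7 is joined to C3, which is double-bonded to C2, the carbon with the methyl group. C6 is joined to C9, which is double-bonded to C10, and a single bond links C2 to C10. The right-hand side of each reaction holds two molecules: sulfur dioxide, which contains S1 and its two oxygen atoms, and an open-chain triene with the carbon sequence C7, C3, C2, C10, C9, C6. The bonds C7-S1 and C6-S1 break, and the ring is gone. C7-C3, C2-C10 and C9-C6 each rise to a double bond, and C3-C2 and C10-C9 each drop to a single bond. The one changed group is the 4-fluorophenyl group of the 4-fluorophenyl member, which is the isopropyl group in the isopropyl member. On both sides it sits on C10, an atom whose bonds to C2 and C9 change. C10 is next to C9 and two bonds from C6, the carbon that parts from S1.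

The four numbers rest on the structures optimised at B3LYP-D3(BJ)/def2-SVP, on which the harmonic frequencies are computed at the same level; the level B3LYP-D3(BJ)/def2-SVP and the gas phase are common to the four reaction energies; one definition serves both members: right-hand side less left-hand side, taken between the separate, relaxed molecules of the two sides; two reaction energies within 1.0 kcal/mol of each other are too close to call; otherwise the more negative one is named as the lower; the conditions behind a free energy are an ideal gas at 1 atm for each molecule, and 298.15 K; both reactions split one molecule into two; the entropy gained with the new free motion enters only the free energy, with a minus sign. The 4-fluorophenyl member's reaction energy in electronic energy amounts to 16.6 kcal/mol, the isopropyl member's to 20.2 kcal/mol; the two differ by 3.6 kcal/mol, with the 4-fluorophenyl member the lower. In free energy, -2.0 kcal/mol is computed as the reaction energy of the 4-fluorophenyl member, 1.8 kcal/mol as that of the isopropyl member; the 4-fluorophenyl member's reaction energy is the lower of the two, by 3.8 kcal/mol. The difference, the isopropyl member's reaction energy less the 4-fluorophenyl member's, is itself a reaction energy: that of a formal exchange, the isopropyl member's reaction run forwards and the 4-fluorophenyl member's run backwards. From electronic energy to free energy, -18.6 kcal/mol is the shift of the 4-fluorophenyl member's reaction energy and -18.4 kcal/mol that of the isopropyl member's; the difference between the two changes by 0.2 kcal/mol, from +3.6 kcal/mol to +3.8 kcal/mol. For this class the count runs over 128 pairs, which draw on 92 reactions: a pair's difference changes by a median of 0.3 kcal/mol, against 17.9 kcal/mol for a reaction energy alone, both as sizes; in eight pairs out of ten the change is 0.7 kcal/mol or less; 82 pairs can be ranked in electronic energy, and in free energy the ranking is unchanged in 75, reversed in none and lost, as too close, in 7; that count includes this pair. On a further pair from this class, take the difference in free energy to be its value in electronic energy: within 0.7 kcal/mol of that value eight times out of ten; in 75 of the 82 ranked pairs the lower member stays the same; for a single reaction energy the median shift is 17.9 kcal/mol, two times the difference's 0.3 kcal/mol or more; whether the harmonic treatment is right in itself, these counts do not say. In this pair the difference changes by 0.2 kcal/mol, within the rule's 0.7 kcal/mol; and the 4-fluorophenyl member keeps the lower reaction energy from electronic energy to free energy.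

How often such an estimate holds was counted on some computed cases of the class; for further cases it may hold less often.

On the same geometries the more reliable ωB97M-V/def2-TZVP gives electronic reaction energies of +24.1 kcal/mol for the 4-fluorophenyl member and +27.4 kcal/mol for the isopropyl member. In free energy that makes +5.5 kcal/mol for the 4-fluorophenyl member, which is uphill, not downhill.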